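Question: what happens along the path when the fluorophenyl-bearing azine meets the alkyne, and how high is the barrier?

At the reactant end stand two separate molecules, `Fc1ccc(-[c:11]2[n:8][n:6][cH:2][n:7][n:1]2)cc1` and `[CH:5]#[CH:4]`. The azine is a six-membered ring with four nitrogen atoms. Going round it, C11 is bonded to N8 and N1, N8 to N6, N1 to N7, and C2 sits between N6 and N7. C11 and C2 therefore lie opposite each other in the ring. C11 carries the fluorophenyl group and C2 carries a hydrogen. The alkyne has the triple bond C5-C4, and C5 and C4 each carry one hydrogen. The whole step as drawn is `Fc1ccc(-[c:11]2[n:8][n:6][cH:2][n:7][n:1]2)cc1.[CH:5]#[CH:4]>>Fc1ccc([C@@:11]23[N:8]=[N:6][C@@H:2]([N:7]=[N:1]2)[CH:4]=[CH:5]3)cc1`. The step drawn here, read from left to right, is a Diels-Alder reaction of an azine with an alkyne.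

Two bonds form, C11-C5 and C2-C4. In the drawn product, `Fc1ccc([C@:11]23[CH:5]=[CH:4][C@H:2]([N:7]=[N:1]2)[N:6]=[N:8]3)cc1`, C11 and C2 are joined by the bridges N8-N6, N1-N7 and C5-C4. As drawn, N8-N6 and N1-N7 gain double-bond character, C11-N8, C11-N1, N6-C2 and N7-C2 drop to single bonds, and C5-C4 goes from a triple to a double bond. No hydrogen moves in the drawing, and the fluorophenyl group stays on C11.

The drawing leaves open where on the path the transition state lies, whether it is early or late, and how high the barrier is. Here the level is B3LYP-D3(BJ)/def2-SVP in the gas phase, energies are told in electronic energy and a barrier is measured from the complex of the two partners, save where something else is named. Bond orders are Wiberg bond orders in the IAO basis.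

Where does the transition state lie? 43% of the stretch of the path in which the bonds change lies before the transition state. The atoms to look at there are C11 with C5, and C2 with C4. 43% into the stretch of the path in which the bonds change, the electronic energy at B3LYP-D3(BJ)/def2-SVP in the gas phase stands at 19.2 kcal/mol above the complex of the two partners; C11-C5 is 2.23 Å long (bond order 0.30), C2-C4 is 2.08 Å long (0.37).

Is this transition state early or late? Early or late is judged here by the bond orders: on average the two forming bonds have come 32% of their way at the transition state (early under 40%, late over 60%), which makes it early; the place on the way, in per cent of the stretch, is a second measure.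

How high is the barrier? The calculation finds a barrier of 19.2 kcal/mol in electronic energy above the complex of the two partners at B3LYP-D3(BJ)/def2-SVP in the gas phase. Beside it stands a barrier of 21.2 kcal/mol in electronic energy above the complex of the two partners at ωB97M-V/def2-TZVP//B3LYP-D3(BJ)/def2-SVP in the gas phase. The path has a single stage.

Then the pairs C11 with C5 and C2 with C4 are again the ones to look at. 98% into the stretch of the path in which the bonds change, the electronic energy at B3LYP-D3(BJ)/def2-SVP in the gas phase stands at 27.3 kcal/mol below the complex of the two partners; C11-C5 is 1.61 Å long (bond order 0.94), C2-C4 is 1.53 Å long (0.99). The path goes on beyond the point at 98% of that stretch: the energy there is still 4.6 kcal/mol above the minimum at the product end of the path. The step has a -31.9 kcal/mol reaction energy in electronic energy between the minima at the two ends of the path at B3LYP-D3(BJ)/def2-SVP in the gas phase.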